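How far does the barrier of this step differ from one level of theory to the next?

The place to start is the ring of atoms in which the bonds change, and it is read off the reaction as drawn: `COC[N:5]=[N+:2]=[N-:3].CCO[CH:4]=[C:6](C)C>>CCO[C@H:4]1[N:5](COC)[N:2]=[N:3][C:6]1(C)C`. At the saddle point the reacting atoms form a ring of five atoms: N5, N2, N3, C6 and C4. As drawn, from left to right, this step is a 1,3-dipolar cycloaddition of an azide to an alkene.

Let us go through the left side slowly. The three nitrogen atoms N5, N2 and N3 stand in a row, and N5 carries the methoxymethyl group. In the other molecule, C4 bears the ethoxy group and one hydrogen, C6 bears two methyl groups, and a double bond joins C4 to C6. Now the right side. Two bonds form: N5-C4 and N3-C6. C4-C6 drops to a single bond. N5-N2 drops to a single bond as well.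

The saddle point and the minima on both sides were optimised at B3LYP-D3(BJ)/def2-SVP. Every other level you meet below is a single point on those geometries: the atoms stay where they are, and the energy alone is worked out anew. That leaves three questions open. How high is the barrier at each level? What is the reaction energy at each level? And how far does each level stand from the level of the geometry?

Unless something else is named, an energy here is an electronic energy at B3LYP-D3(BJ)/def2-SVP in the gas phase and a barrier is counted from the separated molecules. The climb to the saddle point comes out as a barrier of 12.4 kcal/mol at B3LYP-D3(BJ)/def2-SVP in the gas phase, in electronic energy, above the separated molecules. The first single point brings a barrier of 21.3 kcal/mol at B3LYP/def2-SVP//B3LYP-D3(BJ)/def2-SVP in the gas phase, in electronic energy, above the separated molecules. The second brings a barrier of 12.7 kcal/mol at PBE0-D3(BJ)/def2-SVP//B3LYP-D3(BJ)/def2-SVP in the gas phase, in electronic energy, above the separated molecules. The third brings a barrier of 17.7 kcal/mol at ωB97X-D/6-311+G(d,p)//B3LYP-D3(BJ)/def2-SVP in the gas phase, in electronic energy, above the separated molecules.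

The path ends at the product, with a reaction energy of -33.6 kcal/mol at B3LYP-D3(BJ)/def2-SVP in the gas phase, in electronic energy, between the separate, relaxed molecules of the two sides. Next comes a reaction energy of -24.4 kcal/mol at B3LYP/def2-SVP//B3LYP-D3(BJ)/def2-SVP in the gas phase, in electronic energy, between the separate, relaxed molecules of the two sides. The second single point gives a reaction energy of -40.7 kcal/mol at PBE0-D3(BJ)/def2-SVP//B3LYP-D3(BJ)/def2-SVP in the gas phase, in electronic energy, between the separate, relaxed molecules of the two sides. The third gives a reaction energy of -37.0 kcal/mol at ωB97X-D/6-311+G(d,p)//B3LYP-D3(BJ)/def2-SVP in the gas phase, in electronic energy, between the separate, relaxed molecules of the two sides.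

Now for the shifts in the barrier, taken in the same order of levels. At B3LYP-D3(BJ)/def2-SVP, in electronic energy, the D3(BJ) dispersion term lowers the barrier, counted from the separated molecules, by 8.9 kcal/mol. Turning to the second single point, set against B3LYP-D3(BJ)/def2-SVP, PBE0-D3(BJ)/def2-SVP//B3LYP-D3(BJ)/def2-SVP moves the barrier, counted from the separated molecules, by 0.3 kcal/mol: the two values count as about the same; both barriers are in electronic energy in the gas phase. For the third single point, set against B3LYP-D3(BJ)/def2-SVP, ωB97X-D/6-311+G(d,p)//B3LYP-D3(BJ)/def2-SVP raises the barrier, counted from the separated molecules, by 5.3 kcal/mol; both barriers are in electronic energy in the gas phase.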